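I look at the drawing before anything else. The reactant is `C[C@H](C#N)CO`, with labels `N#C[C@@H]([CH3:1])[CH2:5][OH:6]`. A central carbon bears three groups: a cyano group, a methyl group and a hydroxymethyl group. The methyl carbon is C1 and one of its hydrogens is H1. The hydroxymethyl carbon is C5 and its oxygen is O6. The cyano group sits one atom away from both C1 and C5.

What has to change? The products are `N#CC1[CH2:1][CH2:5]1` and `[OH2:6]`. C1-C5 forms, and that gives the three-membered carbon ring as drawn. O6-H1 forms, and that gives water. C1-H1 breaks. C5-O6 breaks. Two bonds form and two break. At the saddle point the reacting atoms C1, C5, O6 and H1 make a ring of four atoms.

Now the expectation from the structures alone. The forecaster reasoned that nothing in the molecule helps. The forecaster judged the hydroxyl group a poor leaving group and the methyl carbon an unactivated place to take a hydrogen from. The forecaster thought that the cyano group could stabilise charge at neither terminus directly, so its net effect on the barrier should be small. It reasoned that the new ring costs energy and that the oxygen-hydrogen bond of water would repay only part of it. The barrier was therefore expected to be very high. For the geometry, the forecaster pictured C5-O6 as considerably stretched, while C1-H1 should be only moderately elongated. The forecaster expected C5-O6 to be further along than C1-H1 at the saddle point.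

Bond orders (Wiberg, IAO basis) and IAO charges are ours, at B3LYP-D3(BJ)/def2-SVP on the geometries of the data set of Grambow, Pattanaik and Green, as is any energy named at that level. The saddle point and the energies at B97-D3/def2-mSVP are that set's own: electronic energies in the gas phase, each side as the set optimised it, the molecules of a side together as one complex. The set checked that the motion of the imaginary mode fits the bonds that change, and it reports no path followed down from the saddle point.

I take the breaking bonds as my opening question. The reactant has a C5-O6 distance of 1.42 Å in the reactant and a C1-H1 distance of 1.10 Å. The saddle point has a C5-O6 distance of 2.10 Å at the transition state and a C1-H1 distance of 1.50 Å. On the carbon-oxygen length: the forecast of 2.05 Å for C5-O6 is 0.05 Å shorter than the calculated value and counts as a hit. The forecast of 1.31 Å for C1-H1 is 0.19 Å shorter than the calculated value.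

Next the forming bonds. The optimised saddle point shows a C1-C5 distance of 2.17 Å and an O6-H1 distance of 1.14 Å. In the products I find a C1-C5 distance of 1.50 Å in the products' complex and an O6-H1 distance of 0.97 Å.

How far has each bond come? For the breaking pair, C5-O6 stands at 56% of its change in bond order at the transition state, and C1-H1 stands at 62% of its change in bond order. As to which of these two has changed further: the blind forecast that C5-O6 would be further along than C1-H1 at the transition state meets numbers that point both ways: the bond orders lean against it and put C1-H1 ahead, while C5-O6 has lengthened more, so neither bond leads by enough on every measure for a firm call. For the forming pair, O6-H1 stands at 57% of its change in bond order at the transition state, and C1-C5 stands at 34% of its change in bond order. I commit to this much: at the transition state, C1-C5 is less advanced than C5-O6. Over all four, on average the four forming and breaking bonds stand at 52% of their change in bond order at the transition state, and this is a central transition state.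

How high is it? The calculation finds a barrier of 93.9 kcal/mol above the reactant. Set against that height, the blind forecast of 82.0 kcal/mol for the barrier lies 11.9 kcal/mol under the calculated value. The two sides differ by a 19.9 kcal/mol reaction energy. For the way back there is a reverse barrier above the products' complex that comes to 73.9 kcal/mol.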